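Bonds to make and break, reading off `N[CH2:7][NH:2][CH:3]=O>>[H]/[N:2]=[CH:7]\N.O=[CH2:3]`: C3-H7 has to form, C7-H7 and N2-C3 have to break. By its class are meant the steps of two public data sets, computed anew, that share its pattern of bonds formed, broken and changed in order between the same elements.

Notes to self, one molecule at a time. The reactant, `N[CH2:7][NH:2][CH:3]=O`, is a formamide with an aminomethyl group on its nitrogen. It is an open chain: amino nitrogen, then C7, then N2, then C3, then the carbonyl oxygen. C7 is a methylene carbon, bonded to the amino nitrogen, to N2 and to two hydrogens, and H7 is one of those two. N2 sits between C7 and C3 and bears one hydrogen of its own. C3 is the formyl carbon: bonded to N2, doubly bonded to oxygen, and bearing one hydrogen. The molecule is neutral as drawn, with no formal charge on any atom.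

One molecule goes in and two come out. H7 has to leave C7 and end up on C3, and the bond that holds C3 to N2 has to go. That gives the four reacting atoms: C7, N2, C3 and H7. At the saddle point they form a ring of four atoms. The amino nitrogen on C7 and the oxygen on C3 are attached to reacting atoms, and neither has a bond of its own among the changes.

C3 comes away as formaldehyde, `C=O`, now bearing H7 beside its own hydrogen. The other product is formamidine, `[H]/[N:2]=[CH:7]\N`. What is new in it is the double bond: C7-N2 rises to a double bond, which leaves C7 with one hydrogen and the amino group, and N2 with its one hydrogen.

On geometries from B3LYP-D3(BJ)/def2-SVP throughout: electronic energies in the gas phase, with barriers from the minimum at the reactant end of the path. Between B3LYP/def2-SVP and B3LYP-D3(BJ)/def2-SVP this step's barrier moves by -0.9 kcal/mol: from 69.0 kcal/mol to 68.1 kcal/mol. The class's own record, 86 steps computed alike: a median move of -0.3 kcal/mol, eight of ten from -0.7 kcal/mol to +0.2 kcal/mol: this step lies under the lower end of that span. Between B3LYP/def2-SVP and B3LYP-D3(BJ)/def2-SVP the class's median move is small, -0.3 kcal/mol: on a next step of this class computed alike it is the allowance that counts: 0.5 kcal/mol around the barrier at B3LYP/def2-SVP with the median added, as in eight of ten or more of these steps. For this step the sum is 68.7 kcal/mol and the barrier at B3LYP-D3(BJ)/def2-SVP 68.1 kcal/mol: 0.6 kcal/mol apart, outside the allowance; without the median added the miss is 0.9 kcal/mol; this step is itself among the 86 steps counted.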